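What barrier does this step have, `[CH:3]#[N+:7][NH-:9].CC(C)(C)/[CH:1]=[CH:6]/[N+](=O)[O-]>>CC(C)(C)[C@H:1]1[CH:3]=[N:7][NH:9][C@@H:6]1[N+](=O)[O-]`, and how far does that figure differ from one calculation to the next?

Start with the ring of the reacting atoms at the saddle point: it has five atoms, C3, N7, N9, C6 and C1, and every bond that changes lies in it. Let us walk round it on the drawn structures. `[CH:3]#[N+:7][NH-:9]` supplies three of these atoms as a chain: C3 carries one hydrogen and a triple bond to N7, N7 bears the formal positive charge, and N9 carries one hydrogen and the formal negative charge. `CC(C)(C)/[CH:1]=[CH:6]/[N+](=O)[O-]` supplies the other two: C1 and C6 share a carbon-carbon double bond, the tert-butyl group stands on C1, the nitro group stands on C6, and the two groups are drawn trans across that bond.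

The ends of the chain are C3 and N9, and the ends of the double bond are C1 and C6, so two new bonds can close a ring. The product tells which end meets which: C3-C1 forms and N9-C6 forms. C3-N7 drops to a double bond, and C1-C6 drops to a single bond. N7-N9 is drawn as a single bond on both sides of the arrow. N7 and N9 carry no formal charge in the product.

The product `CC(C)(C)[C@H:1]1[CH:3]=[N:7][NH:9][C@@H:6]1[N+](=O)[O-]` is a five-membered ring of C1, C3, N7, N9 and C6. C1 stands between C3 and C6 and keeps the tert-butyl group, C6 stands between C1 and N9 and keeps the nitro group, and N9 keeps its hydrogen. C1 and C6 are stereocentres as drawn. All of this passes through one saddle point, and the next question is the height of the barrier.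

Each number in a solvent rests on single points at the gas-phase geometries, in electronic energy at B3LYP-D3(BJ)/def2-SVP, and is set against the gas phase; the barrier is counted from the complex of the two partners; up to 0.5 kcal/mol counts as about the same. For this step the calculation gives a barrier of 10.4 kcal/mol in the gas phase. Acetonitrile lowers the barrier by 2.6 kcal/mol in the conductor-like model and lowers it by 2.7 kcal/mol in SMD. Toluene lowers the barrier by 1.4 kcal/mol in the conductor-like model and lowers it by 1.3 kcal/mol in SMD. In the conductor-like model the barrier comes out 1.2 kcal/mol lower in acetonitrile than in toluene. By charge is meant the IAO charge. The labelled atoms are C3, N7 and N9 of the chain and C1 and C6 of the carbon-carbon double bond as drawn: C3-C1 and N9-C6 form at them, C3-N7 drops to a double bond and C1-C6 drops to a single bond. The labelled atoms bear 0.21 e less charge, whatever its sign, at the transition state than at the reactant end of the path. Take 100 steps computed alike whose labelled atoms bear over 0.10 e less charge, signs aside, at the transition state: acetonitrile in the conductor-like model lowers the barrier in 31 of them, leaves it about the same in 37 and raises it in 32; this step is among the 31 with the lower barrier; in SMD acetonitrile lowers this step's barrier.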